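Notes to self on this one, reading the drawing before touching any numbers. The reaction as drawn: `C[C@@:1]1([C:2](=O)c2ccc(C(F)(F)F)cc2)[CH:8]=[CH:4][CH:3]=[CH:7]1>>C[C:1]1=[CH:7][CH:3]=[CH:4][C@H:8]1[C:2](=O)c1ccc(C(F)(F)F)cc1`. On the left, C1 is the ring carbon with two substituents: a methyl group and the acyl carbon C2. C2 carries the carbonyl oxygen and a phenyl ring, and that phenyl ring has a trifluoromethyl group para to C2. Next to C1 on one side sits C8, a ring carbon with one hydrogen, doubly bonded to C4. On the other side sits C7, also with one hydrogen, doubly bonded to C3. The ring has five carbons: C1, C8, C4, C3, C7. C1 has a stereo mark in the drawing, but it is not a stereocentre, since its two ring branches differ only in their labels.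

On the right the ring still has five carbons. C1 keeps its methyl group and now has a double bond to C7, C3 and C4 share the other double bond, and C8 carries the acyl group plus its hydrogen, which makes C8 a stereocentre on this side. As drawn, from left to right, this step is a [1,5]-sigmatropic shift of an acyl group around a cyclopentadiene ring.

So C2-C1 breaks and C2-C8 forms. The ring bonds change too: C1-C7 rises to a double bond, C4-C3 rises to a double bond, C8-C4 drops to a single bond, C3-C7 drops to a single bond.

Bookkeeping for the energies: energies are given in electronic energy at B3LYP-D3(BJ)/def2-SVP in the gas phase, unless something else is named, and a barrier is counted from the minimum at the reactant end of the path. And for the bonds: bond orders are Wiberg bond orders in the IAO basis. Whatever the drawing leaves open I take along the path, starting from the reactant end.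

Where along the path does the transition state lie? The transition state comes at 50% of the stretch of the path in which the bonds change. Look at C2 there and its bonds to C8 and C1: at 50% of the stretch of the path in which the bonds change the electronic energy at B3LYP-D3(BJ)/def2-SVP in the gas phase is 20.4 kcal/mol above the minimum at the reactant end of the path, with C2-C8 at 1.89 Å (bond order 0.44), C2-C1 at 1.89 Å (0.44). For the height of the climb, the calculation has a barrier in electronic energy above the minimum at the reactant end of the path at B3LYP-D3(BJ)/def2-SVP in the gas phase that comes to 20.4 kcal/mol. Beside it stands a barrier in electronic energy above the minimum at the reactant end of the path at ωB97M-V/def2-TZVP//B3LYP-D3(BJ)/def2-SVP in the gas phase that comes to 21.8 kcal/mol.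

How far have the bond changes come at the transition state? Judged by how far the bond changes have come at the transition state, 49% on average (under 40% early, over 60% late), the transition state is central; the per cent of the stretch says where it lies on the way, which is another measure.

Do C2-C1 and C2-C8 change together or one after the other? Along the path C2-C1 and C2-C8 change together. C2-C1 is half changed at 49% of the stretch of the path in which the bonds change, and C2-C8 is half changed at 51% of that stretch. Along the path the bonds change in one stage.

Then look at C2-C8 and C2-C1 once more: at 99% of the stretch of the path in which the bonds change the electronic energy at B3LYP-D3(BJ)/def2-SVP in the gas phase is 2.8 kcal/mol above the minimum at the reactant end of the path, with C2-C8 at 1.55 Å (bond order 0.90), C2-C1 at 2.33 Å (0.06). The point at 99% of that stretch is not the path's end: its energy stands 7.7 kcal/mol above the minimum at the product end of the path. The step comes out with a reaction energy of -4.9 kcal/mol in electronic energy between the minima at the two ends of the path at B3LYP-D3(BJ)/def2-SVP in the gas phase.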